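`CC[C:7](C)=[N+:5]=[N-:1].FC(F)(F)OC[C:4]#[CH:2]`

The diazo carbon C7 of `CC[C:7](C)=[N+:5]=[N-:1]` carries an ethyl group and a methyl group and is double-bonded to N5, which is joined in turn to the terminal nitrogen N1. As drawn, N5 has a positive formal charge and N1 a negative one. The alkyne `FC(F)(F)OC[C:4]#[CH:2]` has two different ends: C2 bears a hydrogen, while C4 bears a methylene group linked through oxygen to a trifluoromethyl group. This substituent on C4 is called the arm below. C7 and N1 are the two ends of a chain of three atoms, and each of them must bond to one alkyne carbon. That can happen in two ways, and each way closes a five-membered ring of C7, N5, N1, C2 and C4. On the path named substituted carbon at carbon, C7-C4 and N1-C2 form: `CC[C:7](C)=[N+:5]=[N-:1].FC(F)(F)OC[C:4]#[CH:2]>>CC[C@:7]1(C)[N:5]=[N:1][CH:2]=[C:4]1COC(F)(F)F`. On the path named substituted carbon at nitrogen, the partners are swapped: C7-C2 and N1-C4 form, and the product is `CC[C@@:7]1(C)[CH:2]=[C:4](COC(F)(F)F)[N:1]=[N:5]1`. In either product C7 is bonded to its ethyl group, its methyl group, N5 and one alkyne carbon. C7-N5 drops to a single bond, and the triple bond C4-C2 becomes a double bond. The arm stands next to C7 in the first product and next to N1 in the second.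

The forecaster reasoned that the leading frontier interaction would pair the filled orbital of the diazo compound with the empty orbital of the alkyne. It thought that the filled orbital would be concentrated on C7. It reasoned that the empty orbital would have its larger coefficient on C2. The forecaster judged that C2 would also be the more accessible alkyne carbon. The forecaster argued that joining C7 to C4 would press the ethyl and methyl groups against the arm and give a poorer orbital pairing. It expected that the substituted carbon at nitrogen path would have the lower barrier. The forecaster thought that the arm would polarise the alkyne weakly. It guessed that the gap between the two barriers would be moderate.

Here the level is ωB97M-V/def2-TZVP//B3LYP-D3(BJ)/def2-SVP in the gas phase, energies are told in electronic energy and a barrier is measured from the separated molecules, save where something else is named. The blind forecast that the substituted carbon at nitrogen path would have the lower barrier holds: the barrier in electronic energy above the separated molecules at ωB97M-V/def2-TZVP//B3LYP-D3(BJ)/def2-SVP in the gas phase on the substituted carbon at nitrogen path, 8.2 kcal/mol, is lower than that on the substituted carbon at carbon path, 9.6 kcal/mol. On the size of the gap, the blind forecast of 3.0 kcal/mol for the gap by which the substituted carbon at nitrogen path would lie below the other, both barriers taken in electronic energy above the separated molecules at ωB97M-V/def2-TZVP//B3LYP-D3(BJ)/def2-SVP in the gas phase, came out 1.6 kcal/mol too large, which counts as a hit.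

The saddle points themselves come next. At each one the reacting atoms form a ring of five atoms. In the calculation, joining C7 to C4 and N1 to C2 gives lengths of 2.34 Å for C7-C4 and 2.27 Å for N1-C2 at the transition state of the substituted carbon at carbon path. The optimised structure for joining C7 to C2 and N1 to C4 has lengths of 2.22 Å for C7-C2 and 2.43 Å for N1-C4 at the transition state of the substituted carbon at nitrogen path.

The substituted carbon at nitrogen path is favoured over the substituted carbon at carbon path, of the paths computed: in the calculation, the barrier in electronic energy above the separated molecules at ωB97M-V/def2-TZVP//B3LYP-D3(BJ)/def2-SVP in the gas phase of the substituted carbon at nitrogen path lies 1.4 kcal/mol below that of the substituted carbon at carbon path.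

What sets the two saddle points apart? The bond orders are of Wiberg's kind, in the IAO basis, at B3LYP-D3(BJ)/def2-SVP. Taking the forming bonds as a pair, the mean share of their change in bond order that the two forming bonds have made at the transition state of the substituted carbon at carbon path, 25%, and that at the transition state of the substituted carbon at nitrogen path, 24%, are about the same, and the transition state is early in both paths. The balance within each pair is a separate question: the synchronicity at the transition state of the substituted carbon at carbon path, 0.96, is larger than that at the transition state of the substituted carbon at nitrogen path, 0.77. Bond by bond, C7-C4 and N1-C2 are about equally far along at the transition state of the substituted carbon at carbon path.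

For the products of the two paths, the reaction energy in electronic energy between the separate, relaxed molecules of the two sides at ωB97M-V/def2-TZVP//B3LYP-D3(BJ)/def2-SVP in the gas phase on the substituted carbon at carbon path, -62.9 kcal/mol, and that on the substituted carbon at nitrogen path, -63.3 kcal/mol, are about the same. Last comes a second pair of barriers: the barrier in electronic energy above the separated molecules at B3LYP-D3(BJ)/def2-SVP in the gas phase on the substituted carbon at carbon path, 6.2 kcal/mol, is higher than that on the substituted carbon at nitrogen path, 5.1 kcal/mol.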